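`[CH:9]#[CH:3].Brc1ccc(O[BH:7]Oc2ccc(Br)cc2)cc1>>Brc1ccc(O[B:7](Oc2ccc(Br)cc2)[CH:9]=[CH2:3])cc1`

`[CH:9]#[CH:3].C1CC1O[BH:7]OC1CC1>>C1CC1O[B:7](OC1CC1)[CH:9]=[CH2:3]`

As drawn, from left to right, either reaction is a hydroboration of an alkyne by a free monomeric borane, boron and hydrogen adding to one side over four centres.

The single change between the two structures is the group on the oxygen atoms of the borane: the 4-bromophenyl member has a 4-bromophenyl group on each oxygen, and the cyclopropyl member has a cyclopropyl group on each oxygen. The alkyne is ethyne in both reactions, with C9 and C3 joined by a triple bond and one hydrogen on each carbon. Each borane has a three-coordinate boron atom, B7, bound to two oxygen atoms and to the hydrogen H7. In the 4-bromophenyl member, each oxygen is attached to a benzene ring that bears bromine para to that oxygen. In the cyclopropyl member, each oxygen is attached to one carbon of a three-membered ring. In both reactions C9-B7 forms, C3-H7 forms and B7-H7 breaks, and the triple bond between C9 and C3 becomes a double bond. The changed group stands on no reacting atom. Its oxygen is bound to B7, which takes part in the bonds that change, so one oxygen atom separates the group from B7. Both boron-oxygen bonds stay in place. Each product is a vinyl compound of boron: B7 is bound to its two oxygen atoms and to C9, and C3 is a methylene end that carries the former H7.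

No structure is optimised anew in the solvent model: the geometries are the gas-phase ones; the two barriers have the same kind of zero: the separated molecules; every barrier below is an electronic energy at B3LYP-D3(BJ)/def2-SVP; no lower barrier is named where the two lie within 1.0 kcal/mol.

In the gas phase one finds a barrier of 21.8 kcal/mol for the 4-bromophenyl member and of 29.6 kcal/mol for the cyclopropyl member: the two lie 7.8 kcal/mol apart, and the 4-bromophenyl member has the lower barrier.

In a conductor-like polarizable continuum model of toluene the barrier is 20.9 kcal/mol for the 4-bromophenyl member and 28.8 kcal/mol for the cyclopropyl member: the 4-bromophenyl member has the lower barrier, by 7.9 kcal/mol.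

The change from the gas phase to the conductor-like model of toluene moves the 4-bromophenyl member's barrier by -0.9 kcal/mol and the cyclopropyl member's by -0.8 kcal/mol; the cyclopropyl member's barrier less the 4-bromophenyl member's makes a gap of +7.8 kcal/mol before the change and of +7.9 kcal/mol after, a move of 0.1 kcal/mol.

Taking the counted pairs of the class together, 37 pairs of 43 reactions, a gap moves by 0.2 kcal/mol in the median where a barrier moves by 0.6 kcal/mol (sizes alone), and by 0.6 kcal/mol or less in eight pairs of ten; where the gap is called in the gas phase, in 30 pairs, the order holds in the conductor-like model of toluene in 30, turns in none and is too close to call in none; this pair is one of those counted.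

As for a further pair of this class, the gap in the gas phase carries over to the conductor-like model of toluene as it is, within 0.6 kcal/mol in eight cases of ten; a single barrier is another matter: its median move, 0.6 kcal/mol, is at least twice the gap's, 0.2 kcal/mol; what is counted is what the change of medium does to a pair's gap, not the error of the continuum model.

For this pair the gap's move is 0.1 kcal/mol: within the 0.6 kcal/mol that covers eight cases of ten; the 4-bromophenyl member has the lower barrier in the gas phase and in the conductor-like model of toluene alike: the order holds.

How often such an estimate holds was counted on some computed cases of the class; for further cases it may hold less often.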